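A: How far can the median of a class stand in for one of its members? I have a case to try that on.

B: Begin with the structures, then.

A: The reactant is `[H]/N=C(/N)[N+:7](N)([O-:9])[C:1](N)=O`. N7 carries a formal positive charge and four neighbours: the amidine carbon, an amino nitrogen, the oxide oxygen O9 with its formal negative charge, and the carbamoyl carbon C1. The product is `[H]/N=C(/N)[N:7](N)[O:9][C:1](N)=O`.

B: So what has moved?

A: The carbamoyl group. N7-C1 breaks, and C1-O9 forms. O9 stays bonded to N7 throughout, so the formal charges on both atoms are gone in the product, and N7 is left with three neighbours.

B: And the shape at the saddle point?

A: C1, N7 and O9 are the reacting atoms, and they form a ring of three atoms at the transition state. The amidine part and the amino group on N7 are drawn the same on both sides.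

B: Now the class. By what do its members belong together, and over which reactions are its numbers counted?

A: I can state both.

The class is defined by the bonds that form and break (C1-O9 forms, and N7-C1 breaks), by one reactant molecule and by the RGD1 data set, computed anew at B3LYP-D3(BJ)/def2-SVP; nothing else is shared by rule.

The numbers of the class are counted over the 47 reactions of this class from the RGD1 data set that we have computed anew, each with a path of our own that joins its two ends.

B: Before you quote an energy, state the convention.

A: Gladly: what follows is electronic energy at ωB97M-V/def2-TZVP on geometries from B3LYP-D3(BJ)/def2-SVP in the gas phase wherever nothing else is named, with each barrier counted from the minimum at the reactant end of the path. On that footing the card has a median barrier of the class of 27.2 kcal/mol in electronic energy above the minimum at the reactant end of the path. Toward the upper end of the spread it has a 90th-percentile barrier of the class of 35.3 kcal/mol.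

B: That median is not this reaction's barrier. What does the card say for this reaction itself?

A: Here the class card's estimate of 27.5 kcal/mol for the barrier in electronic energy above the minimum at the reactant end of the path at ωB97M-V/def2-TZVP//B3LYP-D3(BJ)/def2-SVP in the gas phase, made without this reaction, came out 13.8 kcal/mol too high.

B: And how does the card do when it is tested on its own members?

A: That test yields a mean absolute error of 8.0 kcal/mol for the card's own estimate of the barrier in electronic energy (the median of the other members), each member left out in turn.

B: Now the case's own energies.

A: For the migration the calculation finds a 13.7 kcal/mol barrier in electronic energy above the minimum at the reactant end of the path at ωB97M-V/def2-TZVP//B3LYP-D3(BJ)/def2-SVP in the gas phase. Across the whole step comes a reaction energy of -25.8 kcal/mol in electronic energy between the minima at the two ends of the path at ωB97M-V/def2-TZVP//B3LYP-D3(BJ)/def2-SVP in the gas phase. For comparison, the card holds a median reaction energy of the class of -24.0 kcal/mol in electronic energy.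

B: Where on the path does the saddle point lie?

A: On that point, this is an early transition state.

B: Then the lengths. What range does the class span for the two bonds?

A: For the forming bond the card runs from a 10th-percentile C1-O9 length of 1.65 Å at the transition states of the class to a 90th-percentile C1-O9 length of 2.05 Å. For the breaking bond it has a 90th-percentile N7-C1 length of 1.99 Å.

B: And the card's estimates for this reaction?

A: For the forming bond, the class card's estimate of 1.71 Å for C1-O9 at the transition state, made without this reaction, came out 0.02 Å too short. For the breaking bond, the class card's estimate of 1.59 Å for N7-C1 at the transition state, made without this reaction, came out 0.02 Å too short.

B: Which leaves the optimised saddle point itself.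

A: Its three-atom ring has 1.73 Å for C1-O9 and 1.61 Å for N7-C1 at the transition state.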